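Two bonds have to be made in `C1CC1[C:5]#[N+:1][O-:6].C/[CH:4]=[CH:3]/C=O>>C[C@H:4]1[C:5](C2CC2)=[N:1][O:6][C@@H:3]1C=O`: C5-C4 and O6-C3. Nothing has to break outright. C5-N1 drops from a triple to a double bond, and C4-C3 drops to a single bond. O6-N1 is drawn as a single bond on both sides.

On the left stand two separate molecules. One is a nitrile oxide: the cyclopropyl group on C5, a triple bond from C5 to N1, then O6 on N1, with a formal plus on N1 and a formal minus on O6. The other is an unsaturated aldehyde, drawn trans, with a methyl group on C4, the aldehyde group on C3 and one hydrogen on each of these two alkene carbons.

Which end of the alkene goes to which end of the nitrile oxide? As drawn, C5 ends up on C4, the carbon with the methyl group, and O6 ends up on C3, the carbon with the aldehyde group. Reading round the product, the ring runs C4, C5, N1, O6, C3 and back to C4: five atoms, an isoxazoline. The product carries no formal charges, and C3 and C4 are now stereocentres, each still with its hydrogen. The cyclopropyl ring, the methyl group and the aldehyde group come through as they went in. What I get from one step is a new carbon-carbon bond, a new carbon-oxygen bond and an aldehyde still there to work on.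

The calculation finds the saddle point of this step with the reacting atoms in a ring of five atoms, and with the aldehyde's carbonyl group turned s-cis to the reacting C4-C3 double bond. How high is that saddle point?

No structure was relaxed in a solvent: each number there rests on single points at the gas-phase geometries and is set against the gas phase; energies are electronic, at B3LYP-D3(BJ)/def2-SVP, the barrier counted from the complex of the two partners; 0.5 kcal/mol or less counts as about the same. The calculation arrives at a barrier of 14.5 kcal/mol in the gas phase. Acetonitrile lowers the barrier by 0.5 kcal/mol in the conductor-like model and lowers it by 0.2 kcal/mol in SMD: both count as about the same as in the gas phase. N1 ends up between C5 and O6 in the ring. Toluene lowers the barrier by 0.3 kcal/mol in the conductor-like model and raises it by 0.4 kcal/mol in SMD: both count as about the same as in the gas phase. In the conductor-like model the barrier comes out about the same in acetonitrile and in toluene: 0.2 kcal/mol apart. The charges are IAO charges. The labelled atoms are C5, N1 and O6 of the nitrile oxide and C4 and C3 of the alkene: C5-C4 and O6-C3 form between them, C5-N1 drops to a double bond and C4-C3 drops to a single bond. The labelled atoms bear 0.12 e less charge, whatever its sign, at the transition state than at the reactant end of the path. In every 100 steps computed alike whose labelled atoms bear over 0.10 e less charge, signs aside, at the transition state, acetonitrile in the conductor-like model lowers the barrier in 31, raises it in 34 and leaves it about the same in 35: this step belongs to the 35 with about the same barrier; in SMD acetonitrile leaves this step's barrier about the same.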